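Trifluoromethyl member: `C/[N:4]=[N+:7](\C)[N-:8]c1ccccc1.FC(F)(F)[C:3]#[CH:6]>>C[N:4]1[N:7](C)[N:8](c2ccccc2)[C:3](C(F)(F)F)=[CH:6]1`

Methyl member: `C/[N:4]=[N+:7](\C)[N-:8]c1ccccc1.C[C:3]#[CH:6]>>C[N:4]1[N:7](C)[N:8](c2ccccc2)[C:3](C)=[CH:6]1`

Taken from left to right as drawn, each of the two reactions is a 1,3-dipolar cycloaddition of an azimine to an alkyne.

Both members have the same azimine on the left-hand side, `C/[N:4]=[N+:7](\C)[N-:8]c1ccccc1`. Its chain runs N4, N7, N8: a methyl group on N4, a methyl group on N7, a phenyl group on N8, a double bond between N4 and N7, a single bond between N7 and N8, a formal plus charge on N7 and a formal minus charge on N8. The partner on the left is a terminal alkyne with a triple bond between C3 and C6, a hydrogen on C6 and the varied group on C3: `FC(F)(F)[C:3]#[CH:6]` in the trifluoromethyl member, `C[C:3]#[CH:6]` in the methyl member. The right-hand side of each reaction is one molecule, `C[N:4]1[N:7](C)[N:8](c2ccccc2)[C:3](C(F)(F)F)=[CH:6]1` for the trifluoromethyl member and `C[N:4]1[N:7](C)[N:8](c2ccccc2)[C:3](C)=[CH:6]1` for the methyl member, with a five-membered ring of N4, N7, N8, C3 and C6. Two bonds are new there: N4-C6 and N8-C3. No bond is gone entirely. N4-N7 drops to a single bond, C6-C3 is a double bond where the left-hand side has a triple bond, and the formal charges on N7 and N8 are gone. The one group that is changed is the trifluoromethyl group of one member against the methyl group of the other. On both sides it stands directly on C3, an atom whose bonds change: C3 carries N8-C3 on the right, and the group's own carbon is one bond from C3 and two from C6.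

Lower means more negative or less positive, and a lower member is named only where the two differ by more than 1.0 kcal/mol; what is compared throughout is the electronic reaction energy in the gas phase; at neither level is a structure relaxed again: reactants and products stand as optimised at B3LYP-D3(BJ)/def2-SVP; one definition serves both members: right-hand side less left-hand side, taken between the separate, relaxed molecules of the two sides.

For the reaction energy at B3LYP/def2-SVP the calculation returns -62.9 kcal/mol for the trifluoromethyl member and -56.2 kcal/mol for the methyl member, so that the trifluoromethyl member lies 6.7 kcal/mol lower.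

At B3LYP-D3(BJ)/def2-SVP the reaction energy of the trifluoromethyl member is -70.8 kcal/mol and that of the methyl member -63.9 kcal/mol: a difference of 6.9 kcal/mol, and the trifluoromethyl member lies lower.

On paper, the methyl member's reaction forwards and the trifluoromethyl member's backwards add up to an exchange, whose energy is the methyl member's reaction energy less the trifluoromethyl member's.

From B3LYP/def2-SVP to B3LYP-D3(BJ)/def2-SVP, -7.9 kcal/mol is the shift of the trifluoromethyl member's reaction energy and -7.7 kcal/mol that of the methyl member's; with its sign, the difference is +6.7 kcal/mol before and +6.9 kcal/mol after the change, 0.2 kcal/mol apart.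

For 590 counted pairs from 390 reactions of the class, one reaction energy shifts by 8.0 kcal/mol and a pair's difference by 0.5 kcal/mol (median sizes); in eight pairs out of ten the difference changes by 0.9 kcal/mol at most; a lower member is named at B3LYP/def2-SVP in 477 pairs; at B3LYP-D3(BJ)/def2-SVP that member stays lower in 439, gives way in none, and the call is too close in 38; the pairs counted for the class include this pair.

Looking ahead to the next pair of this class, no correction is applied: the difference at B3LYP/def2-SVP is taken over at B3LYP-D3(BJ)/def2-SVP, and eight times out of ten that misses by 0.9 kcal/mol or less; the ranking is kept in 439 of 477 ranked pairs; for a single reaction energy the median shift is 8.0 kcal/mol: at least twice a difference's 0.5 kcal/mol; the counts compare one setting with the other and give no verdict on either level.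

This pair's own difference changes by 0.2 kcal/mol between the two settings, within the rule's 0.9 kcal/mol; and the trifluoromethyl member keeps the lower reaction energy from B3LYP/def2-SVP to B3LYP-D3(BJ)/def2-SVP.

How often such an estimate holds was counted on some computed cases of the class; for further cases it may hold less often.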